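Every bond stays in place through this step, and the start and the end carry the same drawing:

`[CH2:4]1[C@:1]([CH2:3][CH2:7][C@H:6]([CH2:5]1)[N:8]1CCC(c2ccc(F)cc2)CC1)([CH2:9]CCc1cc(cc(c1)C(F)(F)F)C(F)(F)F)[c:2]1ccccc1`

The moving part is the carbocycle C6, C5, C4, C1, C3 and C7, closed by the bond C7-C6. C1 is quaternary: it holds a phenyl group through C2 and a propyl chain through C9, and that chain ends in a phenyl ring bearing trifluoromethyl groups. C6 holds N8 of a piperidine ring, whose opposite carbon carries a fluorophenyl group. The motion is a cyclohexane ring leaving its chair. The chair is the one in which N8 on C6 is equatorial, C9 on C1 is axial and C2 on C1 is equatorial. A chair with an axial group need not be the lower of the ring's two chairs. A neural network potential named OrbMol v2 supplied both geometries and energies.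

The forecast began from the bare cyclohexane ring, where leaving the chair meant crossing a crest with several torsions forced toward eclipsing, and it took that crest and the parent twist-boat as its baseline before adjusting for the substituents. At C6 the forecaster saw little to add, because a twist-boat offered pseudo-equatorial positions in which the piperidine nitrogen N8 could stay comfortable. C1 drew the attention as a quaternary centre: the axial chain at C9 suffered gauche contacts with the ring bonds and with axial hydrogens across the ring, and the twist-boat could relieve part of that strain by splaying the geminal groups into flanking positions, which promised a somewhat cheaper end than in the parent. The crest might gain a little if eclipsing developed along bonds next to C1, as a fully substituted carbon resisted torsional flattening, but a twist centred on the C6 side would keep that penalty minor. The fluorinated arylpropyl chain and the fluorophenyl piperidine were judged remote and flexible, free to relax with little change in dispersion contact while they stayed extended. The forecaster therefore committed to a barrier near the parent value and an end somewhat less uphill than in the parent.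

The calculation then traced the step from its first minimum to its last. The potential was fitted to ωB97M-V with def2-TZVPD. From the chair the ring passes to a twist-boat. The total pucker of the ring moves from 0.57 Å through 0.56 Å at the transition state to 0.80 Å. Gas-phase electronic energy is meant, measured from the starting minimum. The path passes through a saddle point 10.5 kcal/mol above the start. The path was traced from one starting conformer. The end lies 5.7 kcal/mol above the start. The profile also contains 4.8 kcal/mol for the reverse step. The step ends short of the other chair, which was left out. The forecast can now be scored. The forecast of 10.5 kcal/mol for the barrier met the computed value. The guess for the end minus the start, 4.8 kcal/mol, proved 0.9 kcal/mol too low.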